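Let us start with what has to be made and broken in `c1ccc(Cc2cnc[c:3]([N:5]=[N+:8]=[N-:9])[n:2]2)cc1>>c1ccc(Cc2cnc[c:3]3[n:5][n:8][n:9][n:2]23)cc1`: the one bond that forms is N2-N9, and nothing is drawn as breaking. As drawn, from left to right, this step is an azide-tetrazole ring closure.

Look at the left side. A six-membered ring with two nitrogens carries the azide chain on C3, through N5, then N8, then N9. The formal positive charge stands on N8 and the formal negative charge on N9, the end of the chain. N2 is the ring nitrogen right beside C3. The benzyl group stands on the other ring carbon bonded to N2, and none of its bonds is touched in the drawing. Now the right side. The chain end is tied to N2, a five-membered ring of C3, N5, N8, N9 and N2 is closed onto the six-membered ring, and the formal charges are gone. C3-N5 and N8-N9 both stay in place as links of that new ring.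

We optimise the saddle point and the minima on both sides at B3LYP-D3(BJ)/def2-SVP, in gas phase, and every other level here is a single point on those geometries. So we have three things to ask. What does each other level do to the barrier? How high is the barrier at each level? And does the reaction energy keep one sign from level to level? A word on terms before any number: here the level is B3LYP-D3(BJ)/def2-SVP in the gas phase, energies are told in electronic energy and a barrier is measured from the reactant at its lowest located minimum, save where something else is named.

We take the levels one at a time, beginning with B3LYP/6-31G(d). With B3LYP-D3(BJ)/def2-SVP as the reference, B3LYP/6-31G(d)//B3LYP-D3(BJ)/def2-SVP gives a barrier, counted from the reactant at its lowest located minimum, that is 2.0 kcal/mol lower, in electronic energy in the gas phase. Next on the board goes M06-2X/6-311+G(d,p). With B3LYP-D3(BJ)/def2-SVP as the reference, M06-2X/6-311+G(d,p)//B3LYP-D3(BJ)/def2-SVP gives a barrier, counted from the reactant at its lowest located minimum, that is 1.8 kcal/mol higher, in electronic energy in the gas phase. Then we write up ωB97X-D/def2-TZVP. With B3LYP-D3(BJ)/def2-SVP as the reference, ωB97X-D/def2-TZVP//B3LYP-D3(BJ)/def2-SVP gives a barrier, counted from the reactant at its lowest located minimum, that is 1.3 kcal/mol higher, in electronic energy in the gas phase.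

Now for the barriers themselves, the height of the saddle point on the way to the N2-N9 bond: on the geometries optimised at B3LYP-D3(BJ)/def2-SVP, the saddle point's and those of the minima on both sides, the barrier in electronic energy above the reactant at its lowest located minimum in the gas phase comes to 20.7 kcal/mol at B3LYP-D3(BJ)/def2-SVP, 18.7 kcal/mol at B3LYP/6-31G(d), 22.5 kcal/mol at M06-2X/6-311+G(d,p) and 22.0 kcal/mol at ωB97X-D/def2-TZVP.

That leaves the two ends of the path, `[N-]=[N+]=Nc1cncc(Cc2ccccc2)n1` and `c1ccc(Cc2cncc3nnnn23)cc1`. For this pair the calculation gives a reaction energy that comes to 1.4 kcal/mol between the reactant and the product, each at its lowest located minimum, in electronic energy at B3LYP-D3(BJ)/def2-SVP in the gas phase. We write beside it a reaction energy that comes to -0.9 kcal/mol between the reactant and the product, each at its lowest located minimum, in electronic energy at B3LYP/6-31G(d)//B3LYP-D3(BJ)/def2-SVP in the gas phase. The next line on the board carries a reaction energy that comes to -2.7 kcal/mol between the reactant and the product, each at its lowest located minimum, in electronic energy at M06-2X/6-311+G(d,p)//B3LYP-D3(BJ)/def2-SVP in the gas phase. The remaining level brings a reaction energy that comes to -2.9 kcal/mol between the reactant and the product, each at its lowest located minimum, in electronic energy at ωB97X-D/def2-TZVP//B3LYP-D3(BJ)/def2-SVP in the gas phase.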